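How far off was a forecast made from the structures alone for this rearrangement?

Let us take it slowly. The forecaster saw the structures and the bonds that change, and it saw no number of the calculation. Here is the reaction as drawn: `C1C[C@]2([C@]3(N1C)C(=O)Nc1ccc(Cl)cc13)CN(C[CH:6]=[C:9]2[O:2][CH2:1][CH:4]=[CH2:5])N=O>>[CH2:5]([C@H:6]1CN(C[C@]2([C:9]1=[O:2])CCN([C@@]21c2cc(Cl)ccc2NC1=O)C)N=O)[CH:4]=[CH2:1]`. The drawing shows a Claisen rearrangement of an allyl enol ether.

Read the reactant first. C9 and C6 share a double bond inside a six-membered ring, and that ring also holds a nitrogen bearing a nitroso group. C9 is joined to a spiro carbon. O2 is bonded to C9 and carries the allyl arm of C1, C4 and C5, with the double bond between C4 and C5. Now read the product. Two bonds change outright: C5-C6 forms and C1-O2 breaks. C9-C6 drops to a single bond, and O2-C9 rises to a double bond, which makes O2 a carbonyl oxygen. C4-C1 becomes double, and C5-C4 drops to a single bond.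

From these drawings the forecaster reasoned toward a barrier. It expected the spiro carbon on C9 to help the step slightly. The forecaster judged that the ring nitrogen substituent would offer little help. The forecaster concluded that these effects would nearly cancel and that the barrier would sit a shade below that of the unsubstituted parent. The forecaster pictured a dissociative transition state. It reasoned that the substitution at C9 should favour a slightly looser structure. That should put C1-O2 near the upper end of its usual range, and the forecaster expected C5-C6 to remain open.

Now the calculation. The structures and energies are those of OrbMol v2, which is a neural network potential. Throughout, counting starts at the starting minimum, with gas-phase electronic energy. The energy balance of the step is a reaction energy of -15.2 kcal/mol, from start to end of the path. The step has to clear a 33.4 kcal/mol barrier. The blind guess of 27.0 kcal/mol for the barrier ended up 6.4 kcal/mol too low. The path was followed from a single initial conformer.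

Next come the bonds. The Wiberg bond orders were taken from GFN2-xTB. The bonds forming and breaking carry a bond order of 0.34 for C5-C6 at the transition state and a bond order of 0.45 for C1-O2. On the enol side stand a bond order of 1.43 for C9-C6 and a bond order of 1.39 for O2-C9. On the allyl side stand a bond order of 1.38 for C4-C1 and a bond order of 1.53 for C5-C4.

That leaves the lengths. For the breaking bond, the calculation finds C1-O2 measuring 1.42 Å at the path's start and C1-O2 measuring 1.89 Å at the saddle point. The guess of 2.00 Å for C1-O2 lay 0.11 Å too long. The forming bond appears as C5-C6 measuring 1.55 Å at the path's product end and C5-C6 measuring 2.22 Å at the saddle. The guess of 2.30 Å for C5-C6 lay 0.08 Å too long. The potential imitates ωB97M-V/def2-TZVPD. A shift fitted to DFT on like steps lowered the energy of the saddle point by three tenths of a kcal/mol.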